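`c1ccc([N-:8][N+:5]#[CH:9])cc1.c1coc(C[C:4]#[CH:3])n1`

Two bonds have to be made, C9-C3 and N8-C4, in this reaction: `c1ccc([N-:8][N+:5]#[CH:9])cc1.c1coc(C[C:4]#[CH:3])n1>>c1ccc(-[n:8]2[n:5][cH:9][cH:3][c:4]2Cc2ncco2)cc1`. As drawn, from left to right, this step is a 1,3-dipolar cycloaddition of a nitrile imine to an alkyne. No bond has to be cut outright, but C9-N5 and C3-C4 are drawn as triple bonds on the left and stand inside the new ring on the right. In the drawing the phenyl group stays on N8, and C4 keeps the methylene link to the oxazole ring, so in the product those two groups sit on neighbouring ring atoms. C3 and C9 each carry one hydrogen on both sides of the arrow.

The saddle point and the minima on both sides were optimised at B3LYP-D3(BJ)/def2-SVP in gas phase, and at the saddle point the reacting atoms form a ring of five atoms. All the other levels here are single points on those structures. Three things I want to know. How high is the barrier? Where does the count start? How far does the number move when the level changes?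

For what comes next, unless the sentence names something else, read every energy as electronic energy at B3LYP-D3(BJ)/def2-SVP in the gas phase and every barrier as measured from the separated molecules. Starting from the two molecules apart, the calculation puts the saddle point at a barrier of 1.6 kcal/mol in electronic energy above the separated molecules at B3LYP-D3(BJ)/def2-SVP in the gas phase. The two molecules also form a complex on the way in, and that gives a second place to count from. The saddle point stands at a barrier of 9.5 kcal/mol in electronic energy above the complex of the two partners at B3LYP-D3(BJ)/def2-SVP in the gas phase. Counted from the complex of the two partners the barrier in electronic energy at B3LYP-D3(BJ)/def2-SVP in the gas phase is 7.9 kcal/mol higher than counted from the separated molecules. The depth of the complex is no sharp number here: in a double-zeta basis close partners borrow each other's basis functions, and that lowers both the complex and the transition state by a few kcal/mol against the separated molecules. The whole step, from the starting materials to the finished ring, comes to a reaction energy of -110.3 kcal/mol in electronic energy between the separate, relaxed molecules of the two sides at B3LYP-D3(BJ)/def2-SVP in the gas phase.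

Now the other levels, with the basis set changed first. What does that do to the same structures? Single points there give a barrier of 4.7 kcal/mol in electronic energy above the separated molecules at B3LYP-D3(BJ)/def2-TZVP//B3LYP-D3(BJ)/def2-SVP in the gas phase. Going from B3LYP-D3(BJ)/def2-SVP to B3LYP-D3(BJ)/def2-TZVP//B3LYP-D3(BJ)/def2-SVP, in electronic energy in the gas phase, raises the barrier, counted from the separated molecules, by 3.1 kcal/mol. The whole step comes to a reaction energy of -101.7 kcal/mol in electronic energy between the separate, relaxed molecules of the two sides at B3LYP-D3(BJ)/def2-TZVP//B3LYP-D3(BJ)/def2-SVP in the gas phase.

The last level changes both functional and basis set. Its single points give a barrier of 5.0 kcal/mol in electronic energy above the separated molecules at M06-2X/6-311+G(d,p)//B3LYP-D3(BJ)/def2-SVP in the gas phase. Going from B3LYP-D3(BJ)/def2-SVP to M06-2X/6-311+G(d,p)//B3LYP-D3(BJ)/def2-SVP, in electronic energy in the gas phase, raises the barrier, counted from the separated molecules, by 3.4 kcal/mol. For the whole step the calculation has a reaction energy of -109.5 kcal/mol in electronic energy between the separate, relaxed molecules of the two sides at M06-2X/6-311+G(d,p)//B3LYP-D3(BJ)/def2-SVP in the gas phase.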